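A: The problem: take the rearrangement `C=[C:9](C)[C:5](=O)C/[CH:7]=[CH:3]/N>>C=[C:9](C)[C@H:3](N)[C@H:7]1C[C:5]1=O`. How high is the barrier, and which of the two new carbon-carbon bonds, C5-C7 or C9-C3, is further along at the transition state? Barriers are counted from the reactant as the data set optimised it on its own; unless something else is named they are given in electronic energy, in the gas phase, at B3LYP-D3/TZVP. The saddle point and the energies, at B3LYP-D3/TZVP, come from the RGD1 data set, which assigned the saddle point to this reaction with a trained classifier and reports no path followed from it at a DFT level; ours, on the data set's geometries, are the bond orders and charges, at B3LYP-D3(BJ)/def2-SVP.

B: Read the structures for me.

A: In the reactant, C5 is the ketone carbon. It carries the isopropenyl carbon C9 on one side and a methylene group on the other. That methylene group is bonded to C7, and C7 is double-bonded to C3, which bears the amino group. In the product, C9 is bonded to C3, and C5, the methylene carbon and C7 make a three-membered ring with the carbonyl oxygen kept on C5.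

B: So which bonds change?

A: C5-C7 forms and closes the small ring. C9-C3 forms and places the isopropenyl group beside the amino group. C5-C9 breaks. C3-C7 drops to a single bond.

B: And the reacting atoms?

A: C5, C9, C3 and C7, a ring of four atoms at the saddle point. The isopropenyl group is bonded to C5 in the reactant and to C3 in the product.

B: What distances does the saddle point show?

A: The calculation gives 1.56 Å for C5-C7 and 2.08 Å for C9-C3 and 1.95 Å for C5-C9 at the transition state.

B: Lengths of different bonds are awkward to weigh against each other. What do the bond orders say?

A: A word on the scheme: the charges are IAO charges and the bond orders are of Wiberg's kind, in the IAO basis, at B3LYP-D3(BJ)/def2-SVP on the data set's geometries. On the two new bonds, the bond order of C9-C3 at the transition state, 0.41, is smaller than that of C5-C7, 0.77.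

B: How far has each come, as a share of its own change?

A: The calculation finds that C5-C7 has made 80% of its change in bond order at the transition state, and C9-C3 has made 42% of its change in bond order. The direct answer to the second question is that at the transition state, C5-C7 is further along than C9-C3.

B: And the breaking bond?

A: There the calculation finds that C5-C9 has made 53% of its change in bond order at the transition state.

B: What has become of the former double bond?

A: The saddle point has C3-C7 with a bond order of 1.06.

B: Where does the transition state stand overall?

A: By the calculation, this is a central transition state.

B: Now the height. A ketone is traded for a cyclopropanone through a four-membered arrangement. What does that cost?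

A: The calculation gives a barrier of 84.0 kcal/mol in electronic energy at B3LYP-D3/TZVP in the gas phase (above the reactant as the data set optimised it on its own).

B: And the balance between the two sides?

A: The calculation gives a reaction energy in electronic energy at B3LYP-D3/TZVP in the gas phase (between the molecules of the two sides, each as the data set optimised it on its own) that comes to 31.4 kcal/mol.

B: Then the way back?

A: For that direction the calculation gives a reverse barrier of 52.6 kcal/mol in electronic energy at B3LYP-D3/TZVP in the gas phase (above the product as the data set optimised it on its own).

In short: a barrier of 84.0 kcal/mol in electronic energy at B3LYP-D3/TZVP in the gas phase (above the reactant as the data set optimised it on its own); C5-C7 further along than C9-C3 at the transition state.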